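`C[N:6]=[C:1]=NC1CCCC1.C[C:7](=[O:4])[OH:2]`

The bonds to be made are N6-H2 and C1-O4, the bond to be broken is O2-H2, and all three can be read from the reaction as drawn: `C[N:6]=[C:1]=NC1CCCC1.C[C:7](=[O:4])[OH:2]>>C[NH:6]/[C:1](=N/C1CCCC1)[O:4][C:7](C)=[O:2]`. The step drawn here, read from left to right, is an addition of a carboxylic acid to a carbodiimide over a ring of six, giving the O-acylisourea.

On the left stand two molecules. One is a carbodiimide, with C1 in the middle, doubly bonded to N6 on one side and to the other nitrogen on the opposite side. N6 carries a methyl group, and the other nitrogen carries a cyclopentyl ring. C1 has no hydrogen on it. The second molecule is acetic acid: C7 holds a methyl group, the carbonyl oxygen O4 and the hydroxyl oxygen O2, and H2 is bonded to O2. On the right stands a single molecule. H2 passes from O2 to N6, and N6 now carries the former H2, its methyl group and C1. O4 is now attached to C1, whose three neighbours are N6, O4 and the nitrogen with the cyclopentyl ring. N6-C1 drops to a single bond. O4-C7 drops to a single bond, and C7-O2 rises to a double bond. The oxygen that links C1 to C7 in the product is the carbonyl oxygen of the acid, and the hydroxyl oxygen of the acid is the new carbonyl oxygen.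

A reaction energy is the difference between the separate, relaxed molecules of the two sides; the geometries come from B3LYP-D3(BJ)/def2-SVP and stay the same at both levels; the comparison is of electronic energies in the gas phase. For this step the calculation gives a reaction energy of -20.4 kcal/mol at B3LYP-D3(BJ)/def2-SVP and of -13.7 kcal/mol at B3LYP-D3(BJ)/def2-TZVP; the shift is +6.7 kcal/mol. Over 49 counted steps of this class, the median shift is +6.5 kcal/mol, with eight of ten between +6.1 kcal/mol and +7.3 kcal/mol; among those counted, this step lies inside that span. On a further step of the class, the reaction energy at B3LYP-D3(BJ)/def2-TZVP is estimated as the one at B3LYP-D3(BJ)/def2-SVP plus 6.5 kcal/mol; 0.8 kcal/mol is the margin, as far as that span reaches from the median; such a margin covers the move from one level to the other and says nothing of the error left at the second. For this step the rule yields -20.4 kcal/mol plus 6.5 kcal/mol, that is -13.9 kcal/mol, against -13.7 kcal/mol at B3LYP-D3(BJ)/def2-TZVP, a gap of 0.2 kcal/mol, inside the margin.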